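On the left of `C=C(OC)/[CH:4]=[CH:5]\[CH:1]=[CH:2]/[CH2:8]C(=O)OC>>C=C(OC)[CH2:4]/[CH:5]=[CH:1]\[CH:2]=[CH:8]\C(=O)OC`, C8 carries the ester group and H8, while the carbon next to C4 carries the methoxy group and a methylene end. Between these two sites lie the double bonds C4-C5 and C1-C2, joined by C1-C5, and C2 is bonded to C8. As drawn, from left to right, this step is a [1,5]-sigmatropic hydrogen shift. H8-C8 breaks and H8-C4 forms. C8-C2 and C1-C5 rise to double bonds, while C2-C1 and C5-C4 drop to single bonds. The forecaster reasoned that the ester group would draw electron density from C8 and make H8 more mobile. The methoxy-bearing double bond at C4 was expected to act as a donor and give the transition state a push-pull character. The forecaster reasoned that this should bring the barrier below that of an unsubstituted pentadiene. For the reaction energy, the forecaster judged that conjugation of the ester carbonyl with the product's two double bonds would be worth more than the extended conjugation of the methoxy-bearing double bond in the reactant. Relief of the doubly cis arrangement should add to that, and the step should run downhill.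

Unless something else is named, an energy here is an electronic energy at ωB97M-V/def2-TZVP on geometries from B3LYP-D3(BJ)/def2-SVP in the gas phase, and a barrier is counted from the reactant at its lowest located minimum. The calculation gives a barrier in electronic energy above the reactant at its lowest located minimum at ωB97M-V/def2-TZVP//B3LYP-D3(BJ)/def2-SVP in the gas phase that comes to 35.8 kcal/mol. On the height of this climb, the blind forecast of 30.0 kcal/mol for the barrier in electronic energy above the reactant at its lowest located minimum at ωB97M-V/def2-TZVP//B3LYP-D3(BJ)/def2-SVP in the gas phase came out 5.8 kcal/mol too low. Zero-point energy brings a barrier in electronic energy with zero-point energy above the reactant at its lowest located minimum at ωB97M-V/def2-TZVP//B3LYP-D3(BJ)/def2-SVP in the gas phase that comes to 32.2 kcal/mol. Enthalpy brings a barrier in enthalpy above the reactant at its lowest located minimum at ωB97M-V/def2-TZVP//B3LYP-D3(BJ)/def2-SVP in the gas phase that comes to 31.6 kcal/mol. The free energy of activation is the free-energy difference between the saddle point and the reactant, the quantity that enters the rate constant. The same saddle point has a barrier in free energy (harmonic, 1 atm) above the reactant at its lowest located minimum at ωB97M-V/def2-TZVP//B3LYP-D3(BJ)/def2-SVP in the gas phase that comes to 33.6 kcal/mol. The treatment of low modes yields a barrier in free energy (low modes after Grimme, 1 atm) above the reactant at its lowest located minimum at ωB97M-V/def2-TZVP//B3LYP-D3(BJ)/def2-SVP in the gas phase that comes to 33.0 kcal/mol. The standard state enters through a barrier in free energy (harmonic, 1 M) above the reactant at its lowest located minimum at ωB97M-V/def2-TZVP//B3LYP-D3(BJ)/def2-SVP in the gas phase that comes to 33.6 kcal/mol and a barrier in free energy (low modes after Grimme, 1 M) above the reactant at its lowest located minimum at ωB97M-V/def2-TZVP//B3LYP-D3(BJ)/def2-SVP in the gas phase that comes to 33.0 kcal/mol.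

The geometries stay fixed as the method changes: the barrier in electronic energy above the reactant at its lowest located minimum in the gas phase, always with the saddle point and the minima on both sides as optimised at B3LYP-D3(BJ)/def2-SVP, comes to 33.9 kcal/mol at B3LYP-D3(BJ)/def2-SVP, 37.3 kcal/mol at B3LYP/6-31G(d), 36.0 kcal/mol at M06-2X/6-31G(d), 36.4 kcal/mol at M06-2X/def2-TZVP and 35.8 kcal/mol at ωB97M-V/def2-TZVP. In electronic energy in the gas phase, the change from B3LYP-D3(BJ)/def2-SVP to B3LYP/6-31G(d)//B3LYP-D3(BJ)/def2-SVP raises the barrier, counted from the reactant at its lowest located minimum, by 3.4 kcal/mol. In electronic energy in the gas phase, the change from B3LYP-D3(BJ)/def2-SVP to M06-2X/6-31G(d)//B3LYP-D3(BJ)/def2-SVP raises the barrier, counted from the reactant at its lowest located minimum, by 2.1 kcal/mol, and in electronic energy in the gas phase, the change from B3LYP-D3(BJ)/def2-SVP to M06-2X/def2-TZVP//B3LYP-D3(BJ)/def2-SVP raises the barrier, counted from the reactant at its lowest located minimum, by 2.5 kcal/mol. The continuum media come last: going from the gas phase to a conductor-like polarizable continuum model of acetonitrile at B3LYP-D3(BJ)/def2-SVP, in electronic energy, moves the barrier, counted from the reactant at its lowest located minimum, by 0.3 kcal/mol, which counts as about the same, and going from the gas phase to the SMD (solvation model based on density) continuum model of acetonitrile at B3LYP-D3(BJ)/def2-SVP, in electronic energy, moves the barrier, counted from the reactant at its lowest located minimum, by 0.6 kcal/mol, which counts as about the same. For the second solvent, going from the gas phase to a conductor-like polarizable continuum model of toluene at B3LYP-D3(BJ)/def2-SVP, in electronic energy, moves the barrier, counted from the reactant at its lowest located minimum, by 0.1 kcal/mol, which counts as about the same, and going from the gas phase to the SMD (solvation model based on density) continuum model of toluene at B3LYP-D3(BJ)/def2-SVP, in electronic energy, moves the barrier, counted from the reactant at its lowest located minimum, by 0.3 kcal/mol, which counts as about the same.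

The path closes with a -3.0 kcal/mol reaction energy in electronic energy between the minima at the two ends of the path at B3LYP-D3(BJ)/def2-SVP in the gas phase. The step shows a -3.2 kcal/mol reaction energy in electronic energy between the minima at the two ends of the path at ωB97M-V/def2-TZVP//B3LYP-D3(BJ)/def2-SVP in the gas phase. The calculation also has a -2.9 kcal/mol reaction energy in electronic energy between the separate, relaxed molecules of the two sides at ωB97M-V/def2-TZVP//B3LYP-D3(BJ)/def2-SVP in the gas phase. The blind forecast of -4.0 kcal/mol for the reaction energy in electronic energy between the separate, relaxed molecules of the two sides at ωB97M-V/def2-TZVP//B3LYP-D3(BJ)/def2-SVP in the gas phase came out 1.1 kcal/mol too low, which counts as a hit.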